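Question: in the step `C/[N+:4]([CH2-:1])=[CH:8]\C#N.CC(C)(C)[CH:9]=[CH2:3]>>CC(C)(C)[C@H:9]1[C@H:8](C#N)[N:4](C)[CH2:1][CH2:3]1`, which bonds change between which atoms, what stands at the reacting atoms, and how far along its path does the saddle point lie among steps of its class?

Two bonds have to be made, C8-C9 and C1-C3. None has to be broken outright; C9-C3 and N4-C8 each drop to a single bond. As drawn, from left to right, this step is a 1,3-dipolar cycloaddition of an azomethine ylide to an alkene.

The azomethine ylide `[CH2-:1]/[N+:4](C)=[CH:8]/C#N` offers a chain of three atoms, C1, N4 and C8, with N4 in the middle. C1 is a methylene end with two hydrogens, and the drawing gives it the formal negative charge. N4 has the formal positive charge and bears a methyl group, which stays outside the bond changes. C8 bears one hydrogen and a cyano group. C1-N4 is drawn as a single bond on both sides of the arrow.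

The alkene `[CH2:3]=[CH:9]C(C)(C)C` brings two carbons. C3 is a terminal methylene carbon with two hydrogens. C9 bears one hydrogen and a tert-butyl group, whose central carbon is quaternary, stands directly on C9 and has three methyl groups.

The two new bonds pair these ends in a definite way. C8-C9 joins the two carbons that bear groups, the cyano group on one side and the tert-butyl group on the other. C1-C3 joins the two methylene ends, each with its two hydrogens.

The product `C[N:4]1[CH2:1][CH2:3][C@@H:9](C(C)(C)C)[C@@H:8]1C#N` is a saturated five-membered ring with one nitrogen in it. Going round that ring from N4, one meets C1, C3, C9 and C8, and then N4 again. The cyano group on C8 and the tert-butyl group on C9 now stand on neighbouring ring carbons, and N4 keeps its methyl group. The product has no formal charge on any atom. C8 and C9 each keep one hydrogen and are drawn as stereocentres, while C1 and C3 are ring methylene groups.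

The transition state of this step has the exo shape.

Energies are electronic, at B3LYP-D3(BJ)/def2-SVP in the gas phase, counted from the complex of the two partners; how far a bond has come means the share made of its change in Wiberg bond order between the path's two ends. The barrier comes to 5.3 kcal/mol, the reaction energy to -47.1 kcal/mol. The saddle point in numbers: C8-C9 2.55 Å (bond order 0.22) and C1-C3 2.32 Å (bond order 0.31). There the two forming bonds have come 27% of their way on the mean; in its class, 258 steps computed alike, the median is 27% and eight of ten lie between 20% and 30%: this step lies inside that span. Halved at the median of their reaction energies, -43.0 kcal/mol, these steps show a median of 26% at the saddle points of the more downhill half and of 27% in the other half: in this class the two halves do not part clearly; this step is of the more downhill half. Beside two other classes computed alike, from the most downhill on, each with its median reaction energy and the median of how far the bonds have come at its saddle points: this step's class, 258 steps: -43.0 kcal/mol, 27%; a transfer of two hydrogens from formic acid to a carbonyl group, drawn as one step, 66 steps: -17.7 kcal/mol, 42%; a 1,3-dipolar cycloaddition of nitrous oxide to an alkene, 71 steps: +0.9 kcal/mol, 42%. For steps of this kind the more reliable ωB97M-V/def2-TZVP puts the reaction energy about 9 kcal/mol lower than B3LYP-D3(BJ)/def2-SVP does, which would make it about -56 kcal/mol for this step. At ωB97M-V/def2-TZVP the median reaction energy for this step's class would be about -52 kcal/mol in place of -43.0 kcal/mol. At ωB97M-V/def2-TZVP the median reaction energy for the 1,3-dipolar cycloaddition of nitrous oxide to an alkene would be about -5 kcal/mol in place of +0.9 kcal/mol, so over half of the steps counted for it are downhill, not uphill.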